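Bonds to make in `CC(C)(C)[N:2]=[N+:6]=[N-:1].C[C:4]([N+](=O)[O-])=[CH2:7]>>CC(C)(C)[N:2]1[N:6]=[N:1][C@:4](C)([N+](=O)[O-])[CH2:7]1`: N2-C7 and N1-C4, two new bonds, and none has to break. N2-N6 drops to a single bond, and C7-C4 drops to a single bond. Reading the drawing: N2 carries the tert-butyl group, C7 is the methylene end of the alkene, and C4 carries the methyl and nitro groups. In the product, N2, N6, N1, C4 and C7 make a five-membered ring. The step drawn here, read from left to right, is a 1,3-dipolar cycloaddition of an azide to an alkene.

At the saddle point the reacting atoms form a ring of five atoms. The saddle point and the minima on both sides were optimised at B3LYP-D3(BJ)/def2-SVP, and each of the three other levels is a single point on those geometries. So, for this one saddle point: how high is the barrier at each level, and how far does the number differ from one level to another? What does the reaction energy come to?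

The level is B3LYP-D3(BJ)/def2-SVP in the gas phase, the energies are given in electronic energy and a barrier is counted from the separated molecules, unless something else is named.

Shifts go down in my notes ahead of the barriers themselves. Start with a change of basis set alone. Set against B3LYP-D3(BJ)/def2-SVP, B3LYP-D3(BJ)/6-31G(d)//B3LYP-D3(BJ)/def2-SVP moves the barrier, counted from the separated molecules, by 0.6 kcal/mol: the two values count as about the same; both barriers are in electronic energy in the gas phase. Next, a change of functional on the original basis set. Set against B3LYP-D3(BJ)/def2-SVP, PBE0-D3(BJ)/def2-SVP//B3LYP-D3(BJ)/def2-SVP moves the barrier, counted from the separated molecules, by 0.6 kcal/mol: the two values count as about the same; both barriers are in electronic energy in the gas phase. Then the level that changes both functional and basis set. Set against B3LYP-D3(BJ)/def2-SVP, M06-2X/def2-TZVP//B3LYP-D3(BJ)/def2-SVP raises the barrier, counted from the separated molecules, by 7.4 kcal/mol; both barriers are in electronic energy in the gas phase.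

Now the barriers, levels in the same order. The geometry's own level gives a barrier of 9.6 kcal/mol in electronic energy above the separated molecules at B3LYP-D3(BJ)/def2-SVP in the gas phase. With the basis set changed, the calculation has a barrier of 9.0 kcal/mol in electronic energy above the separated molecules at B3LYP-D3(BJ)/6-31G(d)//B3LYP-D3(BJ)/def2-SVP in the gas phase. The changed functional brings a barrier of 9.0 kcal/mol in electronic energy above the separated molecules at PBE0-D3(BJ)/def2-SVP//B3LYP-D3(BJ)/def2-SVP in the gas phase. The remaining single point comes out with a barrier of 17.0 kcal/mol in electronic energy above the separated molecules at M06-2X/def2-TZVP//B3LYP-D3(BJ)/def2-SVP in the gas phase.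

Reaction energies get their own entry, in that order again. The geometry's own level has a reaction energy that comes to -26.8 kcal/mol in electronic energy between the separate, relaxed molecules of the two sides at B3LYP-D3(BJ)/def2-SVP in the gas phase. The change of basis set brings a reaction energy that comes to -27.1 kcal/mol in electronic energy between the separate, relaxed molecules of the two sides at B3LYP-D3(BJ)/6-31G(d)//B3LYP-D3(BJ)/def2-SVP in the gas phase. For the change of functional I note a reaction energy that comes to -34.4 kcal/mol in electronic energy between the separate, relaxed molecules of the two sides at PBE0-D3(BJ)/def2-SVP//B3LYP-D3(BJ)/def2-SVP in the gas phase. The remaining single point has a reaction energy that comes to -25.9 kcal/mol in electronic energy between the separate, relaxed molecules of the two sides at M06-2X/def2-TZVP//B3LYP-D3(BJ)/def2-SVP in the gas phase.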